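The bonds that change all lie at the cobalt centre of this step: `[CoH:1]<-1(<-[C-]#[O+])(<-[C-]#[O+])(<-[C-:3]#[O+])<-[CH2:4]=[CH:2]1[C@@]1(C)CC[C@@]23[C@]4(OC(C2=C1)=O)CCCC(C)([C@@H]4C(=O)O3)C>>[Co:1](<-[C-]#[O+])(<-[C-]#[O+])([C@@H:2]([CH3:4])[C@]1(CC[C@]23C(C(=O)O[C@@]24[C@H](C(CCC4)(C)C)C(O3)=O)=C1)C)<-[C-:3]#[O+]`. C4-H1 forms, and Co1-H1 and Co1-C4 pass into an agostic contact. In kind, the step is an insertion of an alkene into a cobalt-hydrogen bond that gives the branched alkyl.

The drawing gives the inventory on the metal. The ligands of Co1 at the start include three carbon monoxide ligands, and beside them Co1 carries the hydrogen H1 and holds the alkene C2-C4 side-on. One of the carbonyl ligands bears a label, C3, and the other two stay unlabelled. The alkene is a vinyl group in which C4 is the terminal carbon and C2 is attached to a ring carbon that also bears a methyl group. That ring carbon belongs to a cyclohexene ring, which is part of a polycyclic framework with two lactone rings and a gem-dimethyl group on its outer carbocycle. In the end structure, C4 is the carbon of a methyl group and C2 is the carbon attached to Co1. The moving atoms are therefore H1, C4, C2 and the metal, while the polycyclic framework is carried along.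

Both geometries and energies were taken from a neural network potential, OrbMol v2; OrbMol v2 was fitted to ωB97M-V/def2-TZVPD, and a small network taught at that level on like steps corrected geometries and energies alike.

The drawing leaves several matters open. Which spin state does the complex take? The complex was taken as a singlet throughout. How many ligand arrangements around cobalt enter the account? One arrangement of the ligands was computed. What of the cyclohexene alkene elsewhere in the molecule? No other reactive group of the molecule was tried. How does the vinyl group lie against the bond to the hydrogen? The alkene starts turned across the bond from Co1 to H1 and has not fully lined up at the saddle point. Where does the labelled carbonyl stand relative to H1? On Co1, C3 starts opposite H1, and at the end it stands beside H1. Does the drawn end structure tell the whole story of H1?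

Though it is not drawn, at the end H1 and C4 are still held by Co1, an agostic contact. The lengths trace the path of the hydrogen and the carbons around it. Co1-H1 passes from 1.46 Å in the starting form to 1.49 Å at the top of the barrier and to 1.75 Å in the final form. C4-H1 moves from 1.69 Å at the top of the barrier to 1.16 Å in the final form. Co1-C4 passes from 2.07 Å in the starting form to 2.12 Å at the top of the barrier and to 2.21 Å in the final form. The alkene unit and the metal follow: C2-C4 passes from 1.39 Å in the starting form to 1.40 Å at the top of the barrier and to 1.50 Å in the final form. At the top of the barrier Co1-C2 is 2.09 Å, in the final form 1.97 Å. In the starting form Co1-C3 is 1.84 Å, at the top of the barrier 1.79 Å, in the final form 1.79 Å. The geometry of the moving hydrogen at the saddle point is given by a pair of angles. The angle C2-Co1-H1 measures 88° at the top of the barrier, and at the top of the barrier the angle Co1-H1-C4 comes to 83°.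

Gas-phase electronic energy is meant, measured from the first minimum. The step passes over a barrier that comes to 7.2 kcal/mol. The barrier is that of one starting conformer. The end lies 1.1 kcal/mol below the start. What term stays outside these energies? Electronic energies include no zero-point energy, while a hydrogen moves in this step. The drawing fixed which carbon ends on cobalt, and the calculation did not choose it.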